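I begin with the rings and their joins: a methoxybenzene ring and a pyridine ring, linked through an amide, in molecule A, `c1cccc2c1CCN(C2)c1nc[c:6]([C:5]([N:2]([c:3]2ccccc2OC)[CH3:1])=[O:4])cc1`. The pyridine also carries a benzene ring fused to a saturated nitrogen ring, attached through that ring's nitrogen. Each shows a turn around the carbon-nitrogen bond in an N-aryl amide. I find the axis here. N2 holds the methyl carbon C1 and the ring carbon C3. C5 holds O4 and the pyridine carbon C6. The methoxy group sits on the ring carbon beside C3. The neural network potential OrbMol v2 yielded the energies and coordinates. I picture the carbonyl swinging from one face of N2 to the other. The side of O4 of molecule A is held by C1 at the outset and by C3 at the finish. A turn about C3-N2 of molecule A comes with the motion, and a turn about C5-C6 of molecule A comes with the motion.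

Next I look at molecule B, `c1cccc2c1c(c[nH]2)C(/C=C/c1ccc(cc1)[O:11]C[C:7]([NH:12][c:8]1ncncc1C#N)=[O:9])=O`. A pyrimidine ring bears a nitrile on the carbon beside C8, and C8 is bonded to N12. Here the amide nitrogen holds a hydrogen, where N2 holds a methyl group. From C7 a methylene leads to the ether oxygen O11, then to a benzene ring, an enone chain and an indole. N12, C7 and that methylene lie between H12 and O11. The side of O9 of molecule B is held by H12 at the outset and by C8 at the finish. C8-N12 of molecule B turns as well on the way.

Then I turn to molecule C, `Cc1cc(cc(c1C1=C(C2(OC1=O)CCCC2)O[C:14](=O)[C:15](=[O:17])[N:16]([CH3:13])[c:18]1ccccc1)C)C`. A mesityl ring sits on a lactone ring, and that lactone shares a spiro carbon with a cyclopentane ring. An oxygen on the lactone ring leads to C14. C14-C15 joins adjacent carbonyl carbons, and C15 is the amide carbon. N16 holds the methyl carbon C13 and the phenyl carbon C18. The side of O17 of molecule C is held by C13 at the outset and by C18 at the finish. The group joined through C14-C15 of molecule C turns as well. N16-C18 of molecule C turns as well on the way.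

The molecules differ in more than the groups beside the axis. How do the barriers rank?

I check each axis along the path. C5-N2 of molecule A reads 1.45 Å at the top, against 1.38 Å at the outset and 1.37 Å at the finish. C7-N12 of molecule B goes from 1.40 Å at the outset to 1.45 Å at the top and to 1.39 Å at the finish. The contact H12···O11 of molecule B reads 2.8 Å at the top, against 3.7 Å at the outset and 2.1 Å at the finish. C15-N16 of molecule C moves from 1.35 Å through 1.42 Å at the top to 1.35 Å. OrbMol v2 was trained to match ωB97M-V/def2-TZVPD. Now I turn to the energies. Barriers start from the starting minimum, in gas-phase electronic energy. I read a barrier of 13.2 kcal/mol for molecule A. A single starting conformer stands behind each barrier. I write down an 8.1 kcal/mol barrier for molecule B. My list then gains a saddle point 18.3 kcal/mol above the start for molecule C. Counted from the start, the final form of molecule A is 4.5 kcal/mol higher. End minus start of molecule B comes to 0.0 kcal/mol, and the two count as level. The second minimum of molecule C sits 6.0 kcal/mol above the first. A single way over the top was computed per molecule, and others may exist. I line the barriers up. The barriers rise in the order molecule B, molecule A, molecule C.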